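`C[C@@:4]1([CH:9]=O)[CH:2]=[CH:8][CH:6]=[C:7]1CC#N`

The bond to be made is C9-C2 and the bond to be broken is C9-C4 in `C[C@@:4]1([CH:9]=O)[CH:2]=[CH:8][CH:6]=[C:7]1CC#N>>C[C:4]1=[C:7](CC#N)[CH:6]=[CH:8][C@H:2]1[CH:9]=O`. As drawn, from left to right, this step is a [1,5]-sigmatropic shift of an acyl group around a cyclopentadiene ring. The reactant `C[C@@:4]1([CH:9]=O)[CH:2]=[CH:8][CH:6]=[C:7]1CC#N` is a cyclopentadiene with a five-membered carbon ring of C4, C2, C8, C6 and C7. C4 is the one saturated ring atom and a quaternary stereocentre: it is bonded within the ring to C2 and C7, and it bears a methyl group and a formyl group, whose carbon is C9. The two ring double bonds are C2-C8 and C6-C7, joined through the single bond C8-C6. C2, C8 and C6 each carry one hydrogen, and C7 carries a cyanomethyl group. The formyl carbon C9 bears one hydrogen and a double bond to oxygen in both structures. C2 is a direct ring neighbour of C4, so the formyl group passes across one ring bond, from C4 to C2. The ring bonds change with it: C4-C7 rises to a double bond, C8-C6 rises to a double bond, C2-C8 drops to a single bond, and C6-C7 drops to a single bond. The product `C[C:4]1=[C:7](CC#N)[CH:6]=[CH:8][C@H:2]1[CH:9]=O` is again a cyclopentadiene, now with its double bonds at C4-C7 and C8-C6. Its saturated ring atom and stereocentre is C2, which bears the formyl group and one hydrogen, while C4 retains the methyl group as a doubly bonded ring carbon.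

Barriers from the reactant at its lowest located minimum, in electronic energy, in the gas phase, on geometries optimised at B3LYP-D3(BJ)/def2-SVP. This step's barrier is 14.3 kcal/mol at B3LYP/def2-SVP and 14.7 kcal/mol at B3LYP-D3(BJ)/def2-SVP: it moves by +0.4 kcal/mol. Among the 136 steps of its class computed alike the median move is +0.4 kcal/mol; between -0.3 kcal/mol and +1.2 kcal/mol lie eight of ten: this step lies inside that span. The class's median move, +0.4 kcal/mol, is small: what counts on a next step of this class computed alike is the allowance: the barrier at B3LYP/def2-SVP with the median added came within 0.8 kcal/mol of the barrier at B3LYP-D3(BJ)/def2-SVP in eight of ten or more of these steps. For this step too the sum came within the allowance: 14.7 kcal/mol, 0.0 kcal/mol from its barrier at B3LYP-D3(BJ)/def2-SVP; without the median added the miss is 0.4 kcal/mol; this step is itself among the 136 steps counted.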